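`COC(=O)[C@:2]12[C@H](SC)[C@@H](C)[C@H:8]([CH:3]=[CH:4]1)[O:9][C:7]2=O`

On the left of the drawing, C2 carries the ester group and has three ring neighbours: C7 of the lactone carbonyl, the alkene carbon C4, and the ring carbon with the methylthio group. C8, at the other bridgehead, carries O9 and has the alkene carbon C3 and the ring carbon with the methyl group beside it. C7 and O9 form the lactone bridge between C2 and C8.

The step as drawn: `COC(=O)[C@:2]12[C@H](SC)[C@@H](C)[C@H:8]([CH:3]=[CH:4]1)[O:9][C:7]2=O>>COC(=O)[C:2]1=[CH:4][CH:3]=[CH:8][C@H](C)[C@H]1SC.O=[C:7]=[O:9]`. The step drawn here, read from left to right, is a retro-Diels-Alder loss of carbon dioxide from the bicyclic adduct of a 2-pyrone and an alkene. Two bonds break, C2-C7 and C8-O9, and the bridge leaves as carbon dioxide. In the ring that stays behind, C2-C4 and C3-C8 rise to a double bond, and C3-C4 drops to a single bond; in the bridge that leaves, C7-O9 rises to a double bond.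

The forecaster reasoned that both bonds would go through one cyclic transition state, with no intermediate and a single stage on the path. From the structures one would expect the carbon-oxygen bond to be the weaker and more polar of the two. The forecaster reasoned that positive character at C8 would spread into the neighbouring alkene as O9 departed. One would expect the carbon-carbon bond to be the stronger one. The forecaster expected that bond to lag, with C8-O9 further along at the transition state. The forecaster argued that the step would release energy because a conjugated diene bearing the ester would form and carbon dioxide would leave as a very stable molecule. It concluded that the transition state should be central. The forecaster reasoned that the ring would gain only diene conjugation, and that this should decide the height of the barrier.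

Now for the calculation. The level is B3LYP-D3(BJ)/def2-SVP in the gas phase and the energies are given in electronic energy, unless something else is named; a barrier is counted from the minimum at the reactant end of the path. By bond order is meant the Wiberg bond order in the IAO basis.

Watch C2-C7 and C8-O9: 5% into the stretch of the path in which the bonds change, the electronic energy at B3LYP-D3(BJ)/def2-SVP in the gas phase stands at 7.6 kcal/mol above the minimum at the reactant end of the path; C2-C7 is 1.57 Å long (bond order 0.87), C8-O9 is 1.64 Å long (0.79). Where does the transition state lie? The transition state comes at 51% of the stretch of the path in which the bonds change. Now C2-C7 and C8-O9 once more: 51% into the stretch of the path in which the bonds change, the electronic energy at B3LYP-D3(BJ)/def2-SVP in the gas phase stands at 28.9 kcal/mol above the minimum at the reactant end of the path; C2-C7 is 1.86 Å long (bond order 0.53), C8-O9 is 2.12 Å long (0.29). At 51% of that stretch the path is not yet at its end: the energy there lies 43.5 kcal/mol above the minimum at the product end of the path. Next comes a -14.6 kcal/mol reaction energy in electronic energy between the minima at the two ends of the path at B3LYP-D3(BJ)/def2-SVP in the gas phase.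

How high is the climb? The calculation gives a 36.4 kcal/mol barrier in electronic energy above the minimum at the reactant end of the path at ωB97M-V/def2-TZVP//B3LYP-D3(BJ)/def2-SVP in the gas phase, beside a 28.9 kcal/mol barrier in electronic energy above the minimum at the reactant end of the path at B3LYP-D3(BJ)/def2-SVP in the gas phase. The blind forecast of 29.0 kcal/mol for the barrier in electronic energy above the minimum at the reactant end of the path at B3LYP-D3(BJ)/def2-SVP in the gas phase came out 0.1 kcal/mol too high, which counts as a hit.

Do the two bonds break together, or one after the other? The blind forecast that C8-O9 would change before C2-C7 along the path holds: along the path C2-C7 lags behind C8-O9. C8-O9 is half changed at 39% of the stretch of the path in which the bonds change, and C2-C7 is half changed at 56% of that stretch.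

As for the place of the saddle point on the way, the blind forecast that the transition state would be central holds: the two breaking bonds have made 55% of their change in bond order at the transition state, on average: by that measure (under 40% early, over 60% late) it is central; where it lies on the way, in per cent of the stretch, is another measure. The blind forecast that the path would run in one stage holds: the path has a single stage.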